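Consider the step `C[C:6]([CH3:5])=[C:3](C)/[CH:8]=[N:4]/C1CCC1>>C[C:6](=[CH2:5])/[C:3](C)=[CH:8]\[NH:4]C1CCC1`. In the reactant, C5 is a methyl carbon carried by C6, which also bears a second methyl group and is double-bonded to C3. C3 carries a methyl group of its own and is joined to the imine carbon C8, and N4 at the far end of the chain bears a cyclobutyl group. The five atoms C5, C6, C3, C8 and N4 thus form an unbranched path from the methyl carbon to the nitrogen, and H5 starts on one end of it. In the product, the former H5 stands on N4: the H5-C5 bond breaks and the H5-N4 bond forms. Along the chain, C5-C6 rises to a double bond, C6-C3 drops to a single bond, C3-C8 rises to a double bond and C8-N4 drops to a single bond. The step drawn here, read from left to right, is a [1,5] sigmatropic shift of hydrogen from a methyl group, cis to the imine carbon and facing the lone pair of nitrogen, to the nitrogen of a 1-azadiene, giving a dienamine.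

The saddle point and the minima on both sides were optimised at B3LYP-D3(BJ)/def2-SVP in the gas phase, and each other level treated here is a single point on those geometries. How high is the barrier to this transfer, and by how much does the figure differ from level to level? Unless something else is named, an energy here is an electronic energy at B3LYP-D3(BJ)/def2-SVP in the gas phase and a barrier is counted from the reactant at its lowest located minimum. The passage of H5 from C5 to N4 meets a barrier that comes to 27.2 kcal/mol above the reactant at its lowest located minimum, in electronic energy at B3LYP-D3(BJ)/def2-SVP in the gas phase. The first single point gives a barrier that comes to 30.6 kcal/mol above the reactant at its lowest located minimum, in electronic energy at B3LYP-D3(BJ)/6-31G(d)//B3LYP-D3(BJ)/def2-SVP in the gas phase. The second gives a barrier that comes to 27.1 kcal/mol above the reactant at its lowest located minimum, in electronic energy at PBE0-D3(BJ)/def2-TZVP//B3LYP-D3(BJ)/def2-SVP in the gas phase.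

Where does the product stand against the reactant? The calculation has a reaction energy that comes to 4.5 kcal/mol between the reactant and the product, each at its lowest located minimum, in electronic energy at B3LYP-D3(BJ)/def2-SVP in the gas phase. The first single point yields a reaction energy that comes to 7.8 kcal/mol between the reactant and the product, each at its lowest located minimum, in electronic energy at B3LYP-D3(BJ)/6-31G(d)//B3LYP-D3(BJ)/def2-SVP in the gas phase. The second yields a reaction energy that comes to 4.4 kcal/mol between the reactant and the product, each at its lowest located minimum, in electronic energy at PBE0-D3(BJ)/def2-TZVP//B3LYP-D3(BJ)/def2-SVP in the gas phase.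

Now the differences between the barriers, taken in the same order of levels. With B3LYP-D3(BJ)/def2-SVP as the reference, B3LYP-D3(BJ)/6-31G(d)//B3LYP-D3(BJ)/def2-SVP gives a barrier, counted from the reactant at its lowest located minimum, that is 3.4 kcal/mol higher, in electronic energy in the gas phase. Turning to the second single point, with B3LYP-D3(BJ)/def2-SVP as the reference, PBE0-D3(BJ)/def2-TZVP//B3LYP-D3(BJ)/def2-SVP moves the barrier, counted from the reactant at its lowest located minimum, by no more than 0.1 kcal/mol, in electronic energy in the gas phase: the two values count as about the same.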